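I start with what is drawn: `c1cncc([C:6]([CH2:2][O:9][CH:8]=[CH2:4])=[CH2:3])c1`. A pyridyl ring sits on C6. C6 also carries a methylene end, C3, by a double bond, and the methylene C2 by a single bond. C2 is bonded to O9. O9 is bonded to C8, and C8 is doubly bonded to the terminal methylene C4. So I have an allyl arm and a vinyl arm joined through one oxygen.

Now the product: `c1cncc([C:6](=[CH2:2])[CH2:3][CH2:4][CH:8]=[O:9])c1`. I commit to the bookkeeping. C4-C3 forms. O9-C2 breaks. C8-O9 rises to a double bond, and that gives the aldehyde. C2-C6 rises to a double bond. C4-C8 drops to a single bond. C6-C3 drops to a single bond. The pyridyl ring stays on C6 throughout.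

At the saddle point the reacting atoms form a ring of six atoms, and the optimised shape is a boat. Saddle point and minima were all optimised at B3LYP-D3(BJ)/def2-SVP. Every other level is a single point on those geometries.

How high is the climb? And how does the number differ from level to level? The convention comes before any number: energies are given in electronic energy at B3LYP-D3(BJ)/def2-SVP in the gas phase, unless something else is named, and a barrier is counted from the reactant at its lowest located minimum.

The geometry's own level yields a 29.4 kcal/mol barrier in electronic energy above the reactant at its lowest located minimum at B3LYP-D3(BJ)/def2-SVP in the gas phase. The step ends with a -17.3 kcal/mol reaction energy in electronic energy between the separate, relaxed molecules of the two sides at B3LYP-D3(BJ)/def2-SVP in the gas phase.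

Next I take the levels name by name. The neighbouring level comes out with a 30.1 kcal/mol barrier in electronic energy above the reactant at its lowest located minimum at B3LYP/6-31G(d)//B3LYP-D3(BJ)/def2-SVP in the gas phase. As for the shift, in electronic energy in the gas phase, the change from B3LYP-D3(BJ)/def2-SVP to B3LYP/6-31G(d)//B3LYP-D3(BJ)/def2-SVP moves the barrier, counted from the reactant at its lowest located minimum, by 0.7 kcal/mol, which counts as about the same.

Then I change the name in front and keep that basis set. I now read a 35.9 kcal/mol barrier in electronic energy above the reactant at its lowest located minimum at M06-2X/6-31G(d)//B3LYP-D3(BJ)/def2-SVP in the gas phase. Here in electronic energy in the gas phase, the change from B3LYP-D3(BJ)/def2-SVP to M06-2X/6-31G(d)//B3LYP-D3(BJ)/def2-SVP raises the barrier, counted from the reactant at its lowest located minimum, by 6.5 kcal/mol.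

Same name, the triple-zeta set next. On the same geometries I find a 36.1 kcal/mol barrier in electronic energy above the reactant at its lowest located minimum at M06-2X/def2-TZVP//B3LYP-D3(BJ)/def2-SVP in the gas phase. Against the geometry's own level, in electronic energy in the gas phase, the change from B3LYP-D3(BJ)/def2-SVP to M06-2X/def2-TZVP//B3LYP-D3(BJ)/def2-SVP raises the barrier, counted from the reactant at its lowest located minimum, by 6.7 kcal/mol.

Two levels remain. For one, in electronic energy in the gas phase, the change from B3LYP-D3(BJ)/def2-SVP to PBE0-D3(BJ)/def2-TZVP//B3LYP-D3(BJ)/def2-SVP raises the barrier, counted from the reactant at its lowest located minimum, by 1.5 kcal/mol. For the other, in electronic energy in the gas phase, the change from B3LYP-D3(BJ)/def2-SVP to ωB97M-V/def2-TZVP//B3LYP-D3(BJ)/def2-SVP raises the barrier, counted from the reactant at its lowest located minimum, by 5.4 kcal/mol.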